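How high is the barrier of this step, when one saddle point can be quoted as several different numbers?

Begin with the drawing: `CCC[c:11]1[c:5]([O:4][CH2:12][CH:1]=[CH2:7])[cH:3]c[cH:6][cH:10]1>>CCC[C@@:11]1([CH2:7][CH:1]=[CH2:12])[C:5](=[O:4])[CH:3]=C[CH:6]=[CH:10]1`. Ring carbon C5 carries the ether oxygen O4, and its neighbour C11 carries a propyl group. From O4 an allyl chain runs through C12 and C1 to the terminal carbon C7. As drawn, C11-C7 forms and O4-C12 breaks. C5-O4 rises to a double bond, C12-C1 rises to a double bond, and C1-C7 drops to a single bond. Inside the ring, C11-C5, C10-C11 and C5-C3 drop to single bonds, while C6-C10 rises to a double bond. C11 ends up holding both the propyl group and the allyl chain.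

As drawn, from left to right, this step is a Claisen-type [3,3]-sigmatropic rearrangement of an allyl vinyl or allyl aryl ether, sulfide or amine.

The transition state of this step is a boat: its six ring atoms lie roughly as in the boat form of cyclohexane.

The forecaster reasoned that the boat would cost more than a chair path. It expected the propyl group on C11 to add a further penalty. The forecaster reasoned that the ring would give up part of its aromatic stabilisation at the transition state. For the overall change, the forecaster argued that the ring would trade that stabilisation and a carbon-oxygen single bond for a carbonyl double bond and a new carbon-carbon single bond. It expected this loss to be largely but not fully repaid. It mistakenly concluded that the product should then lie downhill from the ether, though a loss that is not fully repaid would leave the product uphill.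

What follows is electronic energy at ωB97M-V/def2-TZVP on geometries from B3LYP-D3(BJ)/def2-SVP in the gas phase, with each barrier counted from the reactant at its lowest located minimum, wherever nothing else is named.

On that footing, the saddle point stands at a barrier of 45.6 kcal/mol above the reactant at its lowest located minimum, in electronic energy at ωB97M-V/def2-TZVP//B3LYP-D3(BJ)/def2-SVP in the gas phase.

The blind forecast of 36.0 kcal/mol for the barrier in electronic energy above the reactant at its lowest located minimum at ωB97M-V/def2-TZVP//B3LYP-D3(BJ)/def2-SVP in the gas phase proved 9.6 kcal/mol too low.

Now go through the kinds of energy. With zero-point energy included, the calculation arrives at a barrier of 43.8 kcal/mol above the reactant at its lowest located minimum, in electronic energy with zero-point energy at ωB97M-V/def2-TZVP//B3LYP-D3(BJ)/def2-SVP in the gas phase. Enthalpy is the next kind, with a barrier of 43.6 kcal/mol above the reactant at its lowest located minimum, in enthalpy at ωB97M-V/def2-TZVP//B3LYP-D3(BJ)/def2-SVP in the gas phase. The step to free energy brings a barrier of 44.8 kcal/mol above the reactant at its lowest located minimum, in free energy (harmonic, 1 atm) at ωB97M-V/def2-TZVP//B3LYP-D3(BJ)/def2-SVP in the gas phase.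

The treatment of low modes after Grimme gives each vibration an entropy between that of a harmonic oscillator and that of a free rotor, closer to the rotor the softer the vibration, and it leaves zero-point energy and enthalpy harmonic. That treatment yields a barrier of 44.3 kcal/mol above the reactant at its lowest located minimum, in free energy (low modes after Grimme, 1 atm) at ωB97M-V/def2-TZVP//B3LYP-D3(BJ)/def2-SVP in the gas phase. The standard state is the remaining choice: the harmonic route gives a barrier of 44.8 kcal/mol above the reactant at its lowest located minimum, in free energy (harmonic, 1 M) at ωB97M-V/def2-TZVP//B3LYP-D3(BJ)/def2-SVP in the gas phase, and the low-mode route gives a barrier of 44.3 kcal/mol above the reactant at its lowest located minimum, in free energy (low modes after Grimme, 1 M) at ωB97M-V/def2-TZVP//B3LYP-D3(BJ)/def2-SVP in the gas phase.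

Then ask where the count begins. Every figure so far starts from the reactant at its lowest located minimum. The minimum at the reactant end of the path is a starting point of its own, and from there the calculation has a barrier of 42.7 kcal/mol above the minimum at the reactant end of the path, in electronic energy at ωB97M-V/def2-TZVP//B3LYP-D3(BJ)/def2-SVP in the gas phase.

Last, where does the step lead?

The path ends with a reaction energy that comes to 8.5 kcal/mol between the minima at the two ends of the path, in electronic energy at ωB97M-V/def2-TZVP//B3LYP-D3(BJ)/def2-SVP in the gas phase. The geometry level has a reaction energy that comes to 9.9 kcal/mol between the minima at the two ends of the path, in electronic energy at B3LYP-D3(BJ)/def2-SVP in the gas phase. The step also carries a reaction energy that comes to 9.9 kcal/mol between the reactant and the product, each at its lowest located minimum, in electronic energy at ωB97M-V/def2-TZVP//B3LYP-D3(BJ)/def2-SVP in the gas phase.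

The blind forecast of -6.0 kcal/mol for the reaction energy in electronic energy between the reactant and the product, each at its lowest located minimum at ωB97M-V/def2-TZVP//B3LYP-D3(BJ)/def2-SVP in the gas phase proved 15.9 kcal/mol too low.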